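This pair isolates one change at one carbon. The two reactants, `CC[C@@:3]1(C2CC2)[CH2:6][C:8](=O)[O:5]1` and `CC[C@@:3]1(c2cccc(Cl)c2)[CH2:6][C:8](=O)[O:5]1`, are four-membered lactones that lose carbon dioxide and leave an alkene. C3 is bonded to O5 and C6, and it carries an ethyl group together with the group that varies: cyclopropyl in one member, 3-chlorophenyl in the other. C6 is a methylene joined to the carbonyl carbon C8. For the cyclopropyl member, the drawn change is `CC[C@@:3]1(C2CC2)[CH2:6][C:8](=O)[O:5]1>>CC[C:3](C1CC1)=[CH2:6].O=[C:8]=[O:5]`. Two ring bonds break, C3-O5 and C6-C8, while C6-C3 rises to a double bond and O5-C8 rises to a double bond. The varied group therefore sits directly on an atom that loses a bond.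

The forecaster reasoned that C3-O5 would break ahead of C6-C8 and that C3 would carry a good deal of positive charge at the transition state. It argued that anything stabilizing a cationic centre at C3 should lower the barrier. The forecaster judged the cyclopropyl group an excellent stabilizer of an adjacent cation. It reasoned that the high p character of the ring bonds would allow efficient donation into the empty orbital at C3. The forecaster thought the 3-chlorophenyl group a weaker donor, since its meta chlorine would withdraw electron density inductively. The forecaster concluded that the cyclopropyl member would have the lower barrier, and it guessed by how much the two would differ.

The level is ωB97M-V/def2-TZVP//B3LYP-D3(BJ)/def2-SVP in the gas phase and the energies are given in electronic energy, unless something else is named; a barrier is counted from the reactant at its lowest located minimum. The blind forecast that the cyclopropyl member would have the lower barrier holds: the barrier in electronic energy above the reactant at its lowest located minimum at ωB97M-V/def2-TZVP//B3LYP-D3(BJ)/def2-SVP in the gas phase for the cyclopropyl member, 35.6 kcal/mol, is lower than that for the 3-chlorophenyl member, 39.1 kcal/mol. On the size of the gap, the blind forecast of 2.0 kcal/mol for the gap by which the cyclopropyl member would lie below the other, both barriers taken in electronic energy above the reactant at its lowest located minimum at ωB97M-V/def2-TZVP//B3LYP-D3(BJ)/def2-SVP in the gas phase, came out 1.5 kcal/mol too small, which counts as a hit. Stated from one member to the other, the barrier in electronic energy above the reactant at its lowest located minimum at ωB97M-V/def2-TZVP//B3LYP-D3(BJ)/def2-SVP in the gas phase of the 3-chlorophenyl member lies 3.5 kcal/mol above that of the cyclopropyl member.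

The transition states come next, and the bond at the changed carbon is C3-O5. Charges are IAO charges and bond orders are Wiberg bond orders in the IAO basis, at B3LYP-D3(BJ)/def2-SVP. At the transition state of the cyclopropyl member, C3-O5 is further along than C6-C8. For the other member, at the transition state of the 3-chlorophenyl member, C6-C8 is less advanced than C3-O5. On the position along the path, the transition state is central in both members. Set side by side, the two members are about the same in the mean share of their change in bond order that the two breaking bonds have made, the charge on C6, the charge on C3, the charge on O5, the charge on C8 and the synchronicity, all at the transition state.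

The step ends in the alkene and carbon dioxide. At that end, the reaction energy in electronic energy between the separate, relaxed molecules of the two sides at ωB97M-V/def2-TZVP//B3LYP-D3(BJ)/def2-SVP in the gas phase for the cyclopropyl member, -3.9 kcal/mol, is higher than that for the 3-chlorophenyl member, -6.2 kcal/mol. With the method used for the geometries, the barrier in electronic energy above the reactant at its lowest located minimum at B3LYP-D3(BJ)/def2-SVP in the gas phase for the cyclopropyl member, 31.4 kcal/mol, is lower than that for the 3-chlorophenyl member, 33.2 kcal/mol.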